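In `CO[B:2](OC)[C@@H:8]1[CH:3]=[CH:5][CH:4]=[C:6]1F>>CO[B:2](OC)[C:6]1(F)[CH:8]=[CH:3][CH:5]=[CH:4]1`, a dimethoxyboryl group, with two methoxy groups on its boron atom B2, stands on the ring carbon C8, which also carries a hydrogen, and the adjacent ring carbon C6 carries fluorine. C6 is doubly bonded to C4 and C3 is doubly bonded to C5, and C8 is the saturated atom of the ring. The step drawn here, read from left to right, is a [1,5]-sigmatropic shift of a boryl group around a cyclopentadiene ring. The boron atom changes its ring carbon in this step: B2-C8 breaks and B2-C6 forms, and C6 and C8 are directly bonded to each other in the ring. The double bonds of the ring change places with this: C6-C4 drops to a single bond, C5-C3 drops to a single bond, C8-C3 rises to a double bond and C4-C5 rises to a double bond. In the product, C6 is the saturated ring atom and bears fluorine and B2 together, and C8 bears a hydrogen as its one substituent. On geometries from B3LYP-D3(BJ)/def2-SVP throughout: electronic energies in the gas phase, with barriers from the reactant at its lowest located minimum. +1.4 kcal/mol: by so much this step's barrier moves from B3LYP-D3(BJ)/def2-SVP, 21.7 kcal/mol, to B3LYP-D3(BJ)/def2-TZVP, 23.1 kcal/mol. In its class 92 steps are computed alike, median move +0.8 kcal/mol; between +0.3 kcal/mol and +1.5 kcal/mol fall eight of ten moves: this step lies inside that span. The B3LYP-D3(BJ)/def2-TZVP barrier of a next step computed alike is estimated from its B3LYP-D3(BJ)/def2-SVP barrier by adding the class's median, and 0.7 kcal/mol is the allowance: of the steps counted, eight of ten or more bear that out. Left as it stands, this step's 21.7 kcal/mol at B3LYP-D3(BJ)/def2-SVP lies 1.4 kcal/mol from its barrier at B3LYP-D3(BJ)/def2-TZVP; the sum comes to 22.5 kcal/mol with the median, 0.6 kcal/mol away: within the allowance. The 92 steps counted include this step.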